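Start with what the forecaster could see, and what it could not. It saw the structures, the bonds that change, the level, the medium and the question asked of it. It saw no number from the calculation, so you and I begin where it began, with the drawing: `CO[C:4](=[CH2:5])[O:1][CH2:8][C:7]#[C:9]C(C)C>>CO[C:4]([CH2:5][C:9](C(C)C)=[C:7]=[CH2:8])=[O:1]`

The step drawn here, read from left to right, is a propargyl Claisen-type [3,3]-sigmatropic rearrangement to an allene.

Read the left side atom by atom. C4 carries a methoxy group, O1 and a double bond to C5. O1 is joined to C8, C8 is joined to C7, and C7 is triple-bonded to C9, which carries an isopropyl group. What has to change? C5-C9 forms and O1-C8 breaks. C4-O1 rises to a double bond, and C5-C4 drops to a single bond. C8-C7 rises to a double bond, and C7-C9 goes from triple to double, which leaves the allene on the right side, next to an ester group.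

So what did the forecaster make of this drawing? The forecaster reasoned that the methoxy group on C4 would make O1 eager to become a carbonyl oxygen, and it expected O1-C8 to be stretched at the transition state, with C5-C9 still open. It thought the isopropyl group on C9 would add only slightly to the barrier. It thought the stiff alkyne arm would cost something in the cyclic arrangement. The forecaster argued that forming the ester would release a great deal of energy, and it expected that release to pull the transition state toward the reactant side. The forecaster concluded that the same release would keep the barrier in check, and it expected an early transition state.

Now you want the calculation. What follows is free energy (harmonic, 1 M) at ωB97M-V/def2-TZVP on geometries from B3LYP-D3(BJ)/def2-SVP in the gas phase, with each barrier counted from the reactant at its lowest located minimum, wherever nothing else is named.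

Does the surrounding medium move the climb? Going from the gas phase to the SMD (solvation model based on density) continuum model of acetonitrile at B3LYP-D3(BJ)/def2-SVP, in electronic energy, moves the barrier, counted from the reactant at its lowest located minimum, by 0.7 kcal/mol: the two values count as about the same. Going from the gas phase to the SMD (solvation model based on density) continuum model of toluene at B3LYP-D3(BJ)/def2-SVP, in electronic energy, moves the barrier, counted from the reactant at its lowest located minimum, by 0.4 kcal/mol: the two values count as about the same.

And how high is the barrier itself? On the geometries optimised at B3LYP-D3(BJ)/def2-SVP, the saddle point's and those of the minima on both sides, the barrier in free energy (harmonic, 1 M) above the reactant at its lowest located minimum in the gas phase comes to 21.2 kcal/mol at B3LYP-D3(BJ)/def2-SVP, 21.8 kcal/mol at B3LYP/6-31G(d), 22.1 kcal/mol at PBE0-D3(BJ)/def2-TZVP, 26.0 kcal/mol at ωB97X-D/def2-TZVP and 25.6 kcal/mol at ωB97M-V/def2-TZVP. The blind forecast of 27.0 kcal/mol for the barrier in free energy (harmonic, 1 M) above the reactant at its lowest located minimum at ωB97M-V/def2-TZVP//B3LYP-D3(BJ)/def2-SVP in the gas phase was 1.4 kcal/mol too high, which counts as a hit.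

What does the road from reactant to product look like? The path runs in one stage. The step as a whole comes to a reaction energy of -37.7 kcal/mol in free energy (harmonic, 1 M) between the reactant and the product, each at its lowest located minimum at ωB97M-V/def2-TZVP//B3LYP-D3(BJ)/def2-SVP in the gas phase.

Next, the geometry, and you can take the bond that breaks for a start. The reactant has O1-C8 at 1.44 Å at the reactant end of the path. The calculation then places O1-C8 at 1.73 Å at the transition state. The forecast of 1.95 Å for O1-C8 was 0.22 Å too long.

Now go to the other side of the ring, where the reacting atoms form a ring of six atoms at the transition state. The product carries C5-C9 at 1.53 Å at the product end of the path. The optimised structure of the transition state has C5-C9 at 2.27 Å at the transition state. The forecast of 2.30 Å for C5-C9 was 0.03 Å too long, which counts as a hit.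

What remains is the look of the transition state, and for that you need bond orders and charges. The charges are IAO charges and the bond orders are of Wiberg's kind, in the IAO basis, at B3LYP-D3(BJ)/def2-SVP.

Take the two bonds on which the step turns. The saddle point carries C5-C9 with a bond order of 0.29 at the transition state and O1-C8 with a bond order of 0.57. What about the rest of the ring? There you find C4-O1 with a bond order of 1.27, C8-C7 with a bond order of 1.31 and C5-C4 with a bond order of 1.47. Beside them stands C7-C9 with a bond order of 2.41.

Now look at the charges on the two atoms that part company. The reactant has a charge of -0.36 e on O1 at the reactant end of the path and a charge of -0.05 e on C8. Across the saddle point you read a charge of -0.41 e on O1 at the transition state and a charge of -0.10 e on C8.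

How far has each bond come? C5-C9 has covered 30% of the way to its product bond order, and O1-C8 has covered 37% of the way to its product bond order. The two forming and breaking bonds have made 34% of their change in bond order on average. The blind forecast that the transition state would be early holds: the transition state is early.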